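How high is the barrier of this step, and what do the different numbers quoted for it mean?

Start from the drawing: `C[Si](C)(C)[C:5]1=[CH:7][C@H:9]2[O:6][C:3](=O)[C@@H:4]1[C:1](Br)=[CH:2]2>>C[Si](C)(C)[c:5]1[cH:7][cH:9][cH:2][c:1](Br)[cH:4]1.O=[C:3]=[O:6]`. The trimethylsilyl group sits on C5 and the bromine on C1, and both of these carbons are bonded to C4. C4 also carries the carbonyl carbon C3, which is tied through O6 to C9. C4, C5, C7, C9, C2 and C1 make a six-membered carbon ring, so C3 and O6 form a two-atom ester bridge between C4 and C9. In that ring, C5-C7 and C1-C2 are drawn as double bonds. On the way to the product, C4-C3 breaks and C9-O6 breaks. C3 and O6 leave with the carbonyl oxygen as carbon dioxide, and the carbon ring remains as a substituted benzene.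

As drawn, from left to right, this step is a retro-Diels-Alder loss of carbon dioxide from the bicyclic adduct of a 2-pyrone and an alkyne.

The forecaster reasoned that forming a benzene ring and releasing a very stable small molecule would make the step strongly downhill. It reasoned that the transition state would already benefit from the developing six-pi system. It also argued that the weaker carbon-oxygen bond would help the path along. The forecaster assumed that the silyl group and the bromine would have only a small net effect on the barrier.

Before any number, we need to fix what a number refers to. The level is ωB97M-V/def2-TZVP//B3LYP-D3(BJ)/def2-SVP in the gas phase and the energies are given in electronic energy, unless something else is named; a barrier is counted from the reactant at its lowest located minimum.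

On that footing, the calculation gives a 19.5 kcal/mol barrier in electronic energy above the reactant at its lowest located minimum at ωB97M-V/def2-TZVP//B3LYP-D3(BJ)/def2-SVP in the gas phase. The blind forecast of 31.0 kcal/mol for the barrier in electronic energy above the reactant at its lowest located minimum at ωB97M-V/def2-TZVP//B3LYP-D3(BJ)/def2-SVP in the gas phase was 11.5 kcal/mol too high.

Now for your second question. Every number that follows belongs to the same saddle point, and what differs is what gets counted in the energy. Next on the ladder comes a 17.8 kcal/mol barrier in electronic energy with zero-point energy above the reactant at its lowest located minimum at ωB97M-V/def2-TZVP//B3LYP-D3(BJ)/def2-SVP in the gas phase. Then there is a 17.9 kcal/mol barrier in enthalpy above the reactant at its lowest located minimum at ωB97M-V/def2-TZVP//B3LYP-D3(BJ)/def2-SVP in the gas phase. One rung on, we reach an 18.0 kcal/mol barrier in free energy (harmonic, 1 atm) above the reactant at its lowest located minimum at ωB97M-V/def2-TZVP//B3LYP-D3(BJ)/def2-SVP in the gas phase. A different treatment of the low modes gives a 17.8 kcal/mol barrier in free energy (low modes after Grimme, 1 atm) above the reactant at its lowest located minimum at ωB97M-V/def2-TZVP//B3LYP-D3(BJ)/def2-SVP in the gas phase.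

One choice remains. The standard state of a free energy for dissolved species is the fixed concentration at which every species is taken, just as a gas is taken at a fixed pressure. With that reference, the harmonic treatment has an 18.0 kcal/mol barrier in free energy (harmonic, 1 M) above the reactant at its lowest located minimum at ωB97M-V/def2-TZVP//B3LYP-D3(BJ)/def2-SVP in the gas phase. The low-mode treatment comes to a 17.8 kcal/mol barrier in free energy (low modes after Grimme, 1 M) above the reactant at its lowest located minimum at ωB97M-V/def2-TZVP//B3LYP-D3(BJ)/def2-SVP in the gas phase.

Where does the step lead? The path ends at a reaction energy of -45.5 kcal/mol in electronic energy between the minima at the two ends of the path at ωB97M-V/def2-TZVP//B3LYP-D3(BJ)/def2-SVP in the gas phase. The same two minima also carry a reaction energy of -51.1 kcal/mol in electronic energy between the minima at the two ends of the path at B3LYP-D3(BJ)/def2-SVP in the gas phase. The two products, once apart, give a reaction energy of -41.4 kcal/mol in electronic energy between the separate, relaxed molecules of the two sides at ωB97M-V/def2-TZVP//B3LYP-D3(BJ)/def2-SVP in the gas phase. The blind forecast of -55.0 kcal/mol for the reaction energy in electronic energy between the separate, relaxed molecules of the two sides at ωB97M-V/def2-TZVP//B3LYP-D3(BJ)/def2-SVP in the gas phase was 13.6 kcal/mol too low.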